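Student: What does this step do to its atoms, and what can I carry from it to a further step of its kind?

Tutor: Begin with the groups on the reacting atoms in `[cH:2]1[cH:10][cH:8][n:3][n:4][cH:6]1.C/[CH:5]=[CH:1]/C(F)(F)F>>C[C@H:5]1[C@@H:8]2[CH:10]=[CH:2][C@@H:6]([N:4]=[N:3]2)[C@@H:1]1C(F)(F)F`. On the alkene, C5 carries a methyl group and C1 a trifluoromethyl group; each of these two carbons also carries one hydrogen, and the two groups stand trans across C5-C1 as drawn. On the azine, C8 and C6 each carry one hydrogen, and each stands next to a ring nitrogen: C8 to N3, C6 to N4. As drawn, from left to right, this step is a Diels-Alder reaction of an azine with an alkene.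

The azine is pyridazine, a six-membered ring running C2, C10, C8, N3, N4, C6, with its two nitrogens adjacent. The product is one bicyclic molecule with C8 and C6 as its bridgeheads. Two bonds are new on this side: C8-C5 and C6-C1. No bond between two atoms is gone outright. Three bridges of two atoms each now join the bridgeheads: N3 and N4, C10 and C2, C5 and C1. N3-N4 and C2-C10 each rise to a double bond. C5-C1, C10-C8, C2-C6, C8-N3 and N4-C6 each drop to a single bond. C5, C1, C8 and C6 are the four stereocentres drawn in the product.

All energies are electronic energies in the gas phase; a reaction energy is the difference between the separate, relaxed molecules of the two sides; the geometries come from B3LYP-D3(BJ)/def2-SVP and stay the same at both levels. At M06-2X/def2-TZVP this step's reaction energy is -10.3 kcal/mol; at ωB97M-V/def2-TZVP it is -13.3 kcal/mol, a shift of -3.0 kcal/mol. In this class, with 586 steps counted, the median shift is -3.1 kcal/mol and eight of ten fall between -3.7 kcal/mol and -2.6 kcal/mol; this step, one of those counted, lies inside that span. For a further step in this class, the estimate of the reaction energy at ωB97M-V/def2-TZVP is the value at M06-2X/def2-TZVP less 3.1 kcal/mol; the margin is 0.6 kcal/mol (how far the span above reaches from its median); such a margin covers the move from one level to the other and says nothing of the error left at the second. Worked on this step, -10.3 kcal/mol less 3.1 kcal/mol makes -13.4 kcal/mol; the value computed at ωB97M-V/def2-TZVP is -13.3 kcal/mol; the difference, 0.1 kcal/mol, is inside the margin.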